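A: Take the step as drawn: `CC(C)(C)[C:2]#[N+:7][CH-:5][C:8](C#N)=[CH2:9]>>CC(C)(C)[C:2]1=[N:7][CH:5]=[C:8](C#N)[CH2:9]1`. C2 carries the tert-butyl group and is triply bonded to N7, which bears the formal positive charge. C5 bears the formal negative charge and one hydrogen, C8 carries the cyano group, and C9 is a methylene end doubly bonded to C8.

B: And what must change to reach the right-hand structure?

A: C2-C9 forms, so a five-membered ring closes through C2, N7, C5, C8 and C9. C5-C8 rises to a double bond and C8-C9 drops to a single bond. C2-N7 is drawn triple on the left and double on the right.

B: What do we call it?

A: The step drawn here, read from left to right, is a 1,5-electrocyclisation of a C-vinyl nitrile ylide.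

B: Where was the saddle point located? How high is the barrier there, and what does each other level give on those geometries?

A: The saddle point and the minima on both sides were optimised at B3LYP-D3(BJ)/def2-SVP in gas phase, and every other level is a single point on those geometries. Energies are given in electronic energy at B3LYP-D3(BJ)/def2-SVP in the gas phase and a barrier is counted from the reactant at its lowest located minimum, unless something else is named. For this ring closure the calculation has a barrier of 13.4 kcal/mol in electronic energy above the reactant at its lowest located minimum at B3LYP-D3(BJ)/def2-SVP in the gas phase. The reaction itself comes with a -42.3 kcal/mol reaction energy in electronic energy between the reactant and the product, each at its lowest located minimum at B3LYP-D3(BJ)/def2-SVP in the gas phase.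

B: Keep the functional and change the basis set. What comes out at B3LYP-D3(BJ)/def2-TZVP?

A: On those same geometries the calculation returns a barrier of 12.4 kcal/mol in electronic energy above the reactant at its lowest located minimum at B3LYP-D3(BJ)/def2-TZVP//B3LYP-D3(BJ)/def2-SVP in the gas phase. With B3LYP-D3(BJ)/def2-SVP as the reference, B3LYP-D3(BJ)/def2-TZVP//B3LYP-D3(BJ)/def2-SVP moves the barrier, counted from the reactant at its lowest located minimum, by no more than 1.0 kcal/mol, in electronic energy in the gas phase: the two values count as about the same. Its energy for the whole step is a -41.3 kcal/mol reaction energy in electronic energy between the reactant and the product, each at its lowest located minimum at B3LYP-D3(BJ)/def2-TZVP//B3LYP-D3(BJ)/def2-SVP in the gas phase.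

B: And with the other basis set, B3LYP-D3(BJ)/6-31G(d)?

A: Those single points yield a barrier of 12.3 kcal/mol in electronic energy above the reactant at its lowest located minimum at B3LYP-D3(BJ)/6-31G(d)//B3LYP-D3(BJ)/def2-SVP in the gas phase. With B3LYP-D3(BJ)/def2-SVP as the reference, B3LYP-D3(BJ)/6-31G(d)//B3LYP-D3(BJ)/def2-SVP gives a barrier, counted from the reactant at its lowest located minimum, that is 1.1 kcal/mol lower, in electronic energy in the gas phase. For the whole step they yield a -44.5 kcal/mol reaction energy in electronic energy between the reactant and the product, each at its lowest located minimum at B3LYP-D3(BJ)/6-31G(d)//B3LYP-D3(BJ)/def2-SVP in the gas phase.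

B: What of B3LYP/6-31G(d)?

A: Here the ring closure has a barrier of 13.5 kcal/mol in electronic energy above the reactant at its lowest located minimum at B3LYP/6-31G(d)//B3LYP-D3(BJ)/def2-SVP in the gas phase. With B3LYP-D3(BJ)/def2-SVP as the reference, B3LYP/6-31G(d)//B3LYP-D3(BJ)/def2-SVP moves the barrier, counted from the reactant at its lowest located minimum, by no more than 0.1 kcal/mol, in electronic energy in the gas phase: the two values count as about the same. The step as a whole has a -43.5 kcal/mol reaction energy in electronic energy between the reactant and the product, each at its lowest located minimum at B3LYP/6-31G(d)//B3LYP-D3(BJ)/def2-SVP in the gas phase.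

B: Now another functional. What does M06-2X/def2-TZVP give?

A: It gives a barrier of 12.5 kcal/mol in electronic energy above the reactant at its lowest located minimum at M06-2X/def2-TZVP//B3LYP-D3(BJ)/def2-SVP in the gas phase. With B3LYP-D3(BJ)/def2-SVP as the reference, M06-2X/def2-TZVP//B3LYP-D3(BJ)/def2-SVP moves the barrier, counted from the reactant at its lowest located minimum, by no more than 0.9 kcal/mol, in electronic energy in the gas phase: the two values count as about the same. The whole step comes with a -47.6 kcal/mol reaction energy in electronic energy between the reactant and the product, each at its lowest located minimum at M06-2X/def2-TZVP//B3LYP-D3(BJ)/def2-SVP in the gas phase.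

B: That leaves PBE0-D3(BJ)/def2-TZVP. What are its two values?

A: For the ring closure the calculation reaches a barrier of 11.3 kcal/mol in electronic energy above the reactant at its lowest located minimum at PBE0-D3(BJ)/def2-TZVP//B3LYP-D3(BJ)/def2-SVP in the gas phase. With B3LYP-D3(BJ)/def2-SVP as the reference, PBE0-D3(BJ)/def2-TZVP//B3LYP-D3(BJ)/def2-SVP gives a barrier, counted from the reactant at its lowest located minimum, that is 2.1 kcal/mol lower, in electronic energy in the gas phase. For the step from the open reactant to the ring, there is a -48.7 kcal/mol reaction energy in electronic energy between the reactant and the product, each at its lowest located minimum at PBE0-D3(BJ)/def2-TZVP//B3LYP-D3(BJ)/def2-SVP in the gas phase.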